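How does a carbene carbon come to be bonded to both ends of a ring double bond?

Let us start with the drawing: `F[C:4]F.O=C1CCC[CH:2]=[C:7]1Cl>>O=C1CCC[C@@H:2]2[C:4](F)(F)[C@:7]12Cl`. On the left, C4 is bonded to two fluorine atoms and to nothing else. The other partner is a ring of six atoms that holds a ketone group. C2 and C7 are the two ring carbons joined by the double bond. C7 carries a chlorine atom and stands next to the carbonyl carbon. C2 carries one hydrogen atom and stands next to a ring methylene group. The two ends of that double bond therefore carry different groups.

As drawn, from left to right, this step is an addition of a singlet carbene to an alkene (cyclopropanation).

Reading across the arrow, C4-C2 forms, C4-C7 forms, and C2-C7 drops to a single bond. The product as drawn holds a ring of three atoms fused to the ring of six. C4 keeps both fluorine atoms, C7 keeps its chlorine atom, and C2 keeps its hydrogen atom.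

The drawing stops there. It tells us which bonds are new, and it leaves open the height of the climb and the timing of C4-C2 and C4-C7. For that we need the calculation. One convention for what comes: energies are given in electronic energy at B3LYP-D3(BJ)/def2-SVP in the gas phase, unless something else is named, and a barrier is counted from the complex of the two partners. And one for the bonds: bond orders are Wiberg bond orders in the IAO basis and charges are IAO charges.

Where does the transition state lie? The transition state comes at 35% of the stretch of the path in which the bonds change. Look at C4 there, and at its distances to C2 and C7. 35% into the stretch of the path in which the bonds change, the electronic energy at B3LYP-D3(BJ)/def2-SVP in the gas phase stands at 6.5 kcal/mol above the complex of the two partners; C4-C2 is 1.99 Å long (bond order 0.44), C4-C7 is 2.57 Å long (0.27). The climb to this transition state comes out in the calculation as a 6.5 kcal/mol barrier above the complex of the two partners, in electronic energy at B3LYP-D3(BJ)/def2-SVP in the gas phase. Right beside it stands a 12.8 kcal/mol barrier above the complex of the two partners, in electronic energy at ωB97M-V/def2-TZVP//B3LYP-D3(BJ)/def2-SVP in the gas phase.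

How far have the two forming bonds come at this saddle point? At the transition state the two forming bonds stand, on average, at 36% of their change in bond order; under 40% counts as early and over 60% as late, so it is early; the per cent of the stretch measures something else, the place on the way. And which of them has come further? C4-C2 is further along than C4-C7 at the transition state.

Do C4-C2 and C4-C7 change together, or one after the other? Along the path C4-C7 lags behind C4-C2. C4-C2 has made half of its change by 38% of the stretch of the path in which the bonds change, and C4-C7 has made half of its change by 59% of that stretch. Along the path the bonds change in one stage.

Now look once more at C4-C2 and C4-C7. 97% into the stretch of the path in which the bonds change, the electronic energy at B3LYP-D3(BJ)/def2-SVP in the gas phase stands at 29.4 kcal/mol below the complex of the two partners; C4-C2 is 1.47 Å long (bond order 0.99), C4-C7 is 1.74 Å long (0.75). At 97% of that stretch the path is not yet at its end: the energy there lies 12.0 kcal/mol above the minimum at the product end of the path. The step has a -41.4 kcal/mol reaction energy between the minima at the two ends of the path, in electronic energy at B3LYP-D3(BJ)/def2-SVP in the gas phase.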